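One bond has to be made and none has to be broken in `COC(=O)Oc1cc[c:4]([N:5]=[N+:8]=[N-:7])[n:3]c1>>COC(=O)Oc1cc[c:4]2[n:5][n:8][n:7][n:3]2c1`: the new bond is N3-N7. N3 is the nitrogen of the six-membered ring, and C4, the ring carbon joined to it, carries the azide chain, in which N5 is bound to C4, N8 stands in the middle and N7 is the outer end. As drawn, N8 bears a formal positive charge and N7 a formal negative charge, while N3 is uncharged. N3 and N7 are joined in the product, so the atoms N3, C4, N5, N8 and N7 make up a new ring. The product as drawn holds a five-membered ring of four nitrogens and one carbon, fused to the six-membered ring, and it carries no formal charges. The methyl carbonate group stands on a ring carbon outside this new ring, and none of its bonds is among those that change. Charges are IAO charges and bond orders are Wiberg bond orders in the IAO basis. In the drawn reactant C4-N5 is a single bond and N8-N7 a double bond; along the step the computed bond order of C4-N5 goes up and that of N8-N7 goes down. As drawn, from left to right, this step is an azide-tetrazole ring closure.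

In how many stages does the path run? How high is the barrier, and at what position on the stretch of bond change does the transition state lie? How far has N3-N7 come at points on either side of it? And how much energy still separates the last of those points from the product end? Energies enter at this stage of the argument. Barriers are counted from the minimum at the reactant end of the path; unless something else is named they are given in electronic energy, in the gas phase, at B3LYP-D3(BJ)/def2-SVP. The shape of the profile comes next. The path has a single stage.

Along this path the pair to watch is N3 and N7, the ring nitrogen and the outer end of the azide chain, and with them the distance between the two atoms and the bond order of the new link. At 25% of the stretch of the path in which the bonds change the electronic energy at B3LYP-D3(BJ)/def2-SVP in the gas phase is 19.3 kcal/mol above the minimum at the reactant end of the path, with N3-N7 at 2.21 Å (bond order 0.23). Next to look at is the top of the profile, the saddle point, and its place on the stretch. The transition state comes at 49% of the stretch of the path in which the bonds change, and judged by how far the bond changes have come, the transition state is early. The climb to this saddle point comes out as a barrier of 21.4 kcal/mol in electronic energy above the minimum at the reactant end of the path at B3LYP-D3(BJ)/def2-SVP in the gas phase. Beside it stands a barrier of 20.6 kcal/mol in electronic energy above the minimum at the reactant end of the path at ωB97M-V/def2-TZVP//B3LYP-D3(BJ)/def2-SVP in the gas phase. At what position on the stretch does the new bond pass the middle of its change? N3-N7 reaches half of its change at 60% of the stretch of the path in which the bonds change. The same pair of atoms is worth a second look near the close of the stretch. At 96% of the stretch of the path in which the bonds change the electronic energy at B3LYP-D3(BJ)/def2-SVP in the gas phase is 8.3 kcal/mol above the minimum at the reactant end of the path, with N3-N7 at 1.45 Å (bond order 1.08). At 96% of that stretch the path is not yet at its end: the energy there lies 5.4 kcal/mol above the minimum at the product end of the path. The step has a reaction energy in electronic energy between the minima at the two ends of the path at B3LYP-D3(BJ)/def2-SVP in the gas phase that comes to 2.9 kcal/mol. With the geometries unchanged, a better level, ωB97M-V/def2-TZVP, gives this step a reaction energy of -3.3 kcal/mol. In electronic energy the step is therefore downhill, not uphill.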